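The bonds to be made and broken are named by the labels in `C[BH-:5](C)[N+:4](C1CCC1)=[CH2:1]>>C[B:5](C)[N:4](C1CCC1)[CH3:1]`: H5-C1 forms and B5-H5 breaks. The step drawn here, read from left to right, is a hydride shift from boron to carbon in the Lewis adduct of a borane and an imine. The step starts from the Lewis adduct of the borane and the imine, and the B-N bond stays; the saddle point and the path are computed here for that adduct alone, in the gas phase. The left side shows one molecule, overall neutral, with two formal charges of opposite sign on neighbouring atoms. B5 has four neighbours, two methyl groups, H5 and N4, and carries the formal negative charge. N4 carries the formal positive charge and has three neighbours: B5, the ring carbon of a cyclobutyl group, and C1. C1 is an unsubstituted methylene end, joined to N4 by a double bond. The right side also shows one molecule, and no atom in it carries a formal charge. B5 has three neighbours there and an empty place where H5 stood. The former H5 sits on C1, which is now a methyl group on N4. C1-N4 drops to a single bond, and N4 is a neutral nitrogen with three single bonds. The geometries come from B3LYP-D3(BJ)/def2-SVP and stay the same at both levels; the comparison is of electronic energies in the gas phase; a reaction energy is the difference between the reactant and the product, each at its lowest located minimum. From B3LYP-D3(BJ)/def2-SVP to B3LYP-D3(BJ)/def2-TZVP this step's reaction energy goes from -35.0 kcal/mol to -33.5 kcal/mol: the reaction energy shifts by +1.5 kcal/mol. For this class (90 counted steps), the median shift is +1.3 kcal/mol and eight of ten fall between +0.9 kcal/mol and +1.6 kcal/mol; among those counted, this step lies inside that span. Given a further step of the class, the class's rule gives that step's reaction energy at B3LYP-D3(BJ)/def2-TZVP as the one at B3LYP-D3(BJ)/def2-SVP plus 1.3 kcal/mol, with a margin of 0.4 kcal/mol, as far as that span reaches from the median; such a margin covers the move from one level to the other and says nothing of the error left at the second. Worked on this step, -35.0 kcal/mol plus 1.3 kcal/mol makes -33.7 kcal/mol; the calculation at B3LYP-D3(BJ)/def2-TZVP has -33.5 kcal/mol, a gap of 0.2 kcal/mol, inside the margin.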